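`CC(=O)c1ccc([C:9]2=[CH:3][C@@H:2]3O[C@H:6]2[CH:5]=[CH:1]3)cc1>>CC(=O)c1ccc([C:9]#[CH:3])cc1.o1[cH:2][cH:1][cH:5][cH:6]1`

`F[C:9]1=[CH:3][C@H:2]2O[C@@H:6]1[CH:5]=[CH:1]2>>F[C:9]#[CH:3].o1[cH:2][cH:1][cH:5][cH:6]1`

One class holds both reactions shown: taken from left to right as drawn, either one is a retro-Diels-Alder loss of an alkyne from a 7-oxanorbornadiene to a furan.

In both the 4-acetylphenyl member and the fluoro member, the left-hand side is one bicyclic molecule: a six-membered carbon ring runs through C9, C3, C2, C1, C5 and C6, and an oxygen atom bridges C2 and C6. This ring holds two double bonds, C9-C3 and C1-C5. The right-hand side of each reaction consists of two molecules: furan, built from the oxygen atom with C2, C1, C5 and C6, and an alkyne, built from C9 and C3. Two bonds break, C2-C3 and C6-C9, and no bond forms between atoms that are unbonded on the left-hand side. The furan ring has double bonds at C2-C1 and C5-C6, both single on the left-hand side, while C1-C5 drops to a single bond. C9-C3 is the triple bond of the alkyne. The group that is changed stands on C9, an atom whose bonds change, on each side of both reactions. In the 4-acetylphenyl member, C9 bears a benzene ring through one ring carbon, and the acetyl group occupies the para position of that ring, in the bicyclic molecule and in the alkyne. In the fluoro member, a fluorine atom is bonded directly to C9, and the alkyne is fluoroethyne.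

Gas phase and electronic energy are common to the four reaction energies; both reaction energies are defined alike: the difference between the separate, relaxed molecules of the two sides, with the left-hand side subtracted; reactants and products keep the structures optimised at B3LYP-D3(BJ)/def2-SVP, at whichever level their energy is computed; lower means more negative or less positive, and a lower member is named only where the two differ by more than 1.0 kcal/mol. The 4-acetylphenyl member's reaction energy at M06-2X/def2-TZVP amounts to 9.9 kcal/mol, the fluoro member's to 21.9 kcal/mol, so that the 4-acetylphenyl member lies 12.0 kcal/mol lower. The 4-acetylphenyl member has a reaction energy of 14.4 kcal/mol at ωB97M-V/def2-TZVP, the fluoro member one of 26.9 kcal/mol, so that the 4-acetylphenyl member lies 12.5 kcal/mol lower. The difference, the fluoro member's reaction energy less the 4-acetylphenyl member's, is what a formal exchange would cost or give: the fluoro member's reaction forwards together with the 4-acetylphenyl member's backwards. From M06-2X/def2-TZVP to ωB97M-V/def2-TZVP, +4.5 kcal/mol is the shift of the 4-acetylphenyl member's reaction energy and +5.0 kcal/mol that of the fluoro member's: the difference goes from +12.0 kcal/mol to +12.5 kcal/mol, a change of 0.5 kcal/mol. From 157 reactions of this class 202 pairs were formed and counted: the median sizes are 4.5 kcal/mol for the shift of a reaction energy and 0.2 kcal/mol for the change of a difference; in eight pairs out of ten the change stays at 0.8 kcal/mol or less; a lower member can be named at M06-2X/def2-TZVP in 100 pairs: at ωB97M-V/def2-TZVP the same member is lower in 95, the other in none, and the call is too close in 5; this pair was itself counted. In the case of one more pair from this class, the difference at M06-2X/def2-TZVP is kept as the estimate at ωB97M-V/def2-TZVP, with 0.8 kcal/mol either way covering eight cases out of ten; the lower member stays the lower in 95 of 100 pairs that can be ranked; single reaction energies are shifted at least twice as much, 4.5 kcal/mol against 0.2 kcal/mol in the median; the counts compare one setting with the other and give no verdict on either level. The rule, applied to this pair, misses by 0.5 kcal/mol, within the 0.8 kcal/mol allowed; the 4-acetylphenyl member stays the lower member, at M06-2X/def2-TZVP and at ωB97M-V/def2-TZVP.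

How often such an estimate holds was counted on some computed cases of the class; for further cases it may hold less often.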